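`C[C:1]1=[C:8](c2cccc(F)c2)[CH2:9][O:6][S@@:3](=O)[CH2:4]1`

Two bonds have to break here, C4-S3 and C9-O6, and no two atoms that stand apart in the reactant end up joined. The reaction as drawn is `C[C:1]1=[C:8](c2cccc(F)c2)[CH2:9][O:6][S@@:3](=O)[CH2:4]1>>C[C:1]([C:8](c1cccc(F)c1)=[CH2:9])=[CH2:4].O=[S:3]=[O:6]`. As drawn, from left to right, this step is a retro-hetero-Diels-Alder loss of sulfur dioxide from a sultine to a diene.

Read the left side. Six atoms make up the ring of the reactant: C1, C8, C9, O6, S3 and C4. C1 carries a methyl group and C8 carries a fluorophenyl ring, and the ring double bond joins these two carbons. C9 is a methylene carbon bound to O6, and C4 is a methylene carbon bound to S3. S3 is linked to O6 in the ring and holds a further oxygen outside it by a double bond.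

Now the right side. The four carbons C4, C1, C8 and C9 stand in an open chain, the diene, with C4-C1 and C8-C9 drawn double and C1-C8 drawn single. So C4-C1 and C8-C9 each rise to a double bond, and C1-C8 drops to a single bond. S3 leaves with both oxygens as sulfur dioxide, and O6-S3 rises to a double bond.

What stays open is where along the path the transition state lies, how high it stands and how the two ends of the path compare in energy.

Energies are given in electronic energy at B3LYP-D3(BJ)/def2-SVP in the gas phase, unless something else is named, and a barrier is counted from the minimum at the reactant end of the path. Charges are IAO charges and bond orders are Wiberg bond orders in the IAO basis. Look at C4-S3 and C9-O6: at 3% of the stretch of the path in which the bonds change the electronic energy at B3LYP-D3(BJ)/def2-SVP in the gas phase is 3.4 kcal/mol above the minimum at the reactant end of the path, with C4-S3 at 1.98 Å (bond order 0.74), C9-O6 at 1.48 Å (0.88).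

Where does the transition state lie? The transition state lies at 41% of the stretch of the path in which the bonds change.

How far have the bond changes come at that saddle point? Judged by how far the bond changes have come at the transition state, 54% on average (under 40% early, over 60% late), the transition state is central; the per cent of the stretch says where it lies on the way, which is another measure. The path runs in one stage.

How high does the saddle point stand? The calculation finds a barrier in electronic energy above the minimum at the reactant end of the path at B3LYP-D3(BJ)/def2-SVP in the gas phase that comes to 16.3 kcal/mol. Beside it stands a barrier in electronic energy above the minimum at the reactant end of the path at ωB97M-V/def2-TZVP//B3LYP-D3(BJ)/def2-SVP in the gas phase that comes to 20.9 kcal/mol.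

Now C4-S3 and C9-O6 again: at 76% of the stretch of the path in which the bonds change the electronic energy at B3LYP-D3(BJ)/def2-SVP in the gas phase is 10.7 kcal/mol above the minimum at the reactant end of the path, with C4-S3 at 2.51 Å (bond order 0.19), C9-O6 at 2.41 Å (0.10). The point at 76% of that stretch is not the path's end: its energy stands 4.6 kcal/mol above the minimum at the product end of the path. The whole step carries a 6.1 kcal/mol reaction energy in electronic energy between the minima at the two ends of the path at B3LYP-D3(BJ)/def2-SVP in the gas phase.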